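In `COC[N:2]=[N+:5]=[N-:1].CN(C)[CH:9]=[CH2:6]>>COC[N:2]1[N:5]=[N:1][C@@H:9](N(C)C)[CH2:6]1` two bonds have to be made, N2-C6 and N1-C9, and no bond has to be broken outright: what gives way is double-bond character, in N2-N5 and C6-C9.

The step drawn here, read from left to right, is a 1,3-dipolar cycloaddition of an azide to an alkene.

What is the azide here? In `COC[N:2]=[N+:5]=[N-:1]` a chain of three nitrogens runs N2, N5, N1. N2 carries a methoxymethyl group through its methylene carbon, N5 in the middle bears the formal positive charge, and N1 at the end bears the formal negative charge. N2-N5 and N5-N1 are both drawn as double bonds.

What is the alkene? In `[CH2:6]=[CH:9]N(C)C` the double bond C6-C9 joins two carbons. C9 carries one hydrogen and a dimethylamino group, whose nitrogen holds two methyl groups, and C6 is a methylene end with two hydrogens.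

Which end meets which? The substituted nitrogen N2 bonds to the methylene end C6, and the end nitrogen N1 bonds to C9, the carbon with the dimethylamino group. N5 takes no new partner. The methoxymethyl and dimethylamino groups have no bond that changes as drawn.

What becomes of the double bonds? N2-N5 drops to a single bond, and C6-C9 drops to a single bond. N5-N1 is drawn double on both sides of the arrow.

What is new in `COC[N:2]1[CH2:6][C@H:9](N(C)C)[N:1]=[N:5]1`? It has a five-membered ring of three nitrogens and two carbons, and it is drawn with no formal charges. N2 now holds three single bonds, and C9 has become a stereocentre with four different substituents.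

Barriers from the separated molecules, in electronic energy, in the gas phase, on geometries optimised at B3LYP-D3(BJ)/def2-SVP.

From M06-2X/def2-TZVP to ωB97M-V/def2-TZVP this step's barrier goes from 27.1 kcal/mol to 24.7 kcal/mol: by -2.4 kcal/mol.

Over 443 steps of the class, computed alike, that change has a median of -2.4 kcal/mol; its middle eight tenths run from -2.7 kcal/mol to -1.9 kcal/mol: this step lies inside that span.

In eight of ten or more of these steps the class's median, added to the barrier at M06-2X/def2-TZVP, gave the barrier at ωB97M-V/def2-TZVP to within 0.5 kcal/mol: on a next step of the class computed alike allow for that much.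

Held against this step: the sum, 24.7 kcal/mol, lies 0.0 kcal/mol from the barrier at ωB97M-V/def2-TZVP, 24.7 kcal/mol: inside the allowance.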